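`C/[CH:1]=[CH:5]\c1cc(F)cc(F)c1.C[C:6](=[O:10])[O:4][OH:3]>>C[C@@H:1]1[C@H:5](c2cc(F)cc(F)c2)[O:3]1.C[C:6]([OH:10])=[O:4]`

`C[Si](C)(C)/[CH:5]=[CH:1]\C.C[C:6](=[O:10])[O:4][OH:3]>>C[Si](C)(C)[C@H:5]1[C@@H:1](C)[O:3]1.C[C:6]([OH:10])=[O:4]`

Each of the two reactions drawn here, read from left to right, is an epoxidation of an alkene by a peracid (the Prilezhaev reaction).

The single change between the two structures is the group on C5: a 3,5-difluorophenyl ring in the 3,5-difluorophenyl member, a trimethylsilyl group in the trimethylsilyl member. That group is attached directly to an atom that gains a bond, through a ring carbon in the one case and through silicon, which bears three methyl groups, in the other. The two fluorine atoms of the aryl ring stand further off, at the ring positions meta to the point of attachment. Everything else is common to both members. Each alkene has a C1-C5 double bond, with a methyl group and a hydrogen on C1 and a hydrogen beside the varied group on C5. The oxidant is peracetic acid: C6 carries a methyl group and the carbonyl oxygen O10 and is bound to O4, which is bound to O3, which carries H3. In both reactions O3 passes to the alkene: the C1-O3 and C5-O3 bonds form, and the O3-O4 bond breaks. H3 passes from O3 to O10: the O3-H3 bond breaks and the H3-O10 bond forms. C1-C5 drops to a single bond, C6-O10 drops to a single bond, and O4-C6 rises to a double bond. One product of each reaction is an epoxide, a three-membered ring of two carbons and one oxygen, with the methyl group and the varied group on its two carbons. The other is acetic acid.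

Both levels are asked on one set of geometries, optimised at B3LYP-D3(BJ)/def2-SVP; at 1.0 kcal/mol or less a gap counts as too close to call; the two barriers have one kind of zero: the separated molecules; the barriers are told in electronic energy, in the gas phase.

The 3,5-difluorophenyl member comes to a barrier of 28.6 kcal/mol at M06-2X/def2-TZVP, the trimethylsilyl member to one of 26.1 kcal/mol; the trimethylsilyl member's is the lower by 2.5 kcal/mol.

At ωB97M-V/def2-TZVP the barrier is 24.5 kcal/mol for the 3,5-difluorophenyl member and 21.8 kcal/mol for the trimethylsilyl member; between the two lies a gap of 2.7 kcal/mol, the trimethylsilyl member being the lower.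

Set against M06-2X/def2-TZVP, ωB97M-V/def2-TZVP moves the 3,5-difluorophenyl member's barrier by -4.1 kcal/mol and the trimethylsilyl member's by -4.3 kcal/mol; the trimethylsilyl member's barrier less the 3,5-difluorophenyl member's makes a gap of -2.5 kcal/mol before the change and of -2.7 kcal/mol after, a move of 0.2 kcal/mol.

Across 570 counted pairs of 412 reactions in this class, the median size of a barrier's move is 4.1 kcal/mol, that of a gap's move 0.2 kcal/mol; 0.5 kcal/mol or less holds for eight of ten gaps; of the 443 pairs whose gap is called at M06-2X/def2-TZVP, the order is kept at ωB97M-V/def2-TZVP by 422, turned round by none and too close to call for 21; the count holds this pair too.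

Should a further pair of this class come up, carry the gap over from M06-2X/def2-TZVP to ωB97M-V/def2-TZVP unchanged and allow 0.5 kcal/mol, which covers eight cases of ten; against a gap's 0.2 kcal/mol, a barrier's own median move is 4.1 kcal/mol: twice as much or more; how true either level is lies outside these numbers.

Worked on this pair: a move of 0.2 kcal/mol, within the 0.5 kcal/mol that eight of ten keep; the trimethylsilyl member has the lower barrier at M06-2X/def2-TZVP and at ωB97M-V/def2-TZVP alike: the order holds.

How often such an estimate holds was counted on some computed cases of the class; for further cases it may hold less often.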